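Start with the reaction as drawn, and keep your eye on the groups at its reacting atoms: `O=[C:9]1[CH2:1][C@@:8](c2cccc(Cl)c2)(C(F)(F)F)[O:5]1>>O=[C:9]=[CH2:1].FC(F)(F)[C:8](c1cccc(Cl)c1)=[O:5]`. As drawn, from left to right, this step is a [2+2] cycloreversion of a beta-lactone to a ketene and a carbonyl compound.

What do you find at C8? That carbon carries the trifluoromethyl group and a phenyl ring with a chlorine meta to the point of attachment, and it is a stereocentre as drawn. What sits next to it? C1 is a methylene carbon, with two hydrogens and no other substituent. C9 is the carbonyl carbon, and its double-bonded oxygen carries no label. O5 is the ring oxygen, bridging C8 and C9.

How large is the ring of the reactant? You count four members: three carbons and one oxygen.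

Now compare the two sides. Which bonds are gone on the product side? C1-C8 breaks, and O5-C9 breaks. Which bonds are new? C1-C9 rises to a double bond, and C8-O5 rises to a double bond.

What are the two molecules on the right, then? One is ketene itself, where C9 stands between the methylene end C1 and the unlabelled oxygen. The other is a ketone, with C8 as its carbonyl carbon and O5 as its carbonyl oxygen. Its carbonyl carbon bears the trifluoromethyl group and the chlorophenyl ring, and you will find no stereocentre in this product.

The geometries come from B3LYP-D3(BJ)/def2-SVP and stay the same at both levels; electronic energies in the gas phase are used throughout; a reaction energy is the difference between the separate, relaxed molecules of the two sides. For this step the calculation gives a reaction energy of 30.6 kcal/mol at M06-2X/def2-TZVP and of 32.3 kcal/mol at ωB97M-V/def2-TZVP; that is a shift of +1.7 kcal/mol. Over 167 counted steps of this class, the shift has its median at +1.6 kcal/mol; +1.0 kcal/mol to +2.1 kcal/mol holds eight of ten; this step, one of those counted, lies inside that span. Given a further step of the class, its reaction energy at M06-2X/def2-TZVP plus 1.6 kcal/mol stands for the one at ωB97M-V/def2-TZVP, usually to within 0.6 kcal/mol, as far as that span reaches from the median; the margin tells how well the one level can stand in for the other in this class, not how accurate either is. Applied to this step, the rule turns 30.6 kcal/mol into 32.2 kcal/mol (plus 1.6 kcal/mol); the calculation at ωB97M-V/def2-TZVP has 32.3 kcal/mol; the difference, 0.1 kcal/mol, is inside the margin.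

How often such an estimate holds was counted on some computed cases of the class; for further cases it may hold less often.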